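`C/[N+:2]([O-:4])=[CH:8]/C1CC1.C/[CH:5]=[CH:6]\C(F)(F)F`

Five atoms make up the ring in which the bonds change, and they can be counted straight off the drawing: C8, N2 and O4 on one partner, C5 and C6 on the other. Trust nothing until the structures are on the table. Here is the step as drawn: `C/[N+:2]([O-:4])=[CH:8]/C1CC1.C/[CH:5]=[CH:6]\C(F)(F)F>>C[N:2]1[O:4][C@H:6](C(F)(F)F)[C@H:5](C)[C@@H:8]1C1CC1`. As drawn, from left to right, this step is a 1,3-dipolar cycloaddition of a nitrone to an alkene.

Read the left side with care. In the nitrone, N2 carries a methyl group and a positive formal charge, O4 carries a negative formal charge, and C8 bears a hydrogen and the cyclopropyl ring. A double bond joins C8 to N2, with the methyl group and the cyclopropyl ring on opposite sides of it. In the alkene, C5 bears a methyl group, C6 bears the trifluoromethyl group, and the two groups are drawn cis across the double bond.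

Now the right side. The product holds a ring of five atoms, running N2, O4, C6, C5, C8 and back to N2, and the formal charges are gone. A configuration is drawn at each of C5, C6 and C8. Two bonds form: C8-C5 and O4-C6. C8-N2 drops to a single bond, and C5-C6 drops to a single bond. N2-O4 is drawn as a single bond on both sides. In the calculation the transition state has the exo shape, with the methyl group on C5 as the reference group.

A drawing holds no energy, and a number means nothing until its footing is stated. The level is B3LYP-D3(BJ)/def2-SVP in the gas phase, the energies are given in electronic energy and a barrier is counted from the complex of the two partners, unless something else is named. Bond orders are Wiberg bond orders in the IAO basis. The path has a single stage.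

Where, then, does the transition state lie? The transition state is reached at 51% of the stretch of the path in which the bonds change. Judged by how far the bond changes have come, the transition state is early.

Look hard at C8-C5 and O4-C6: what are their lengths and bond orders at that very point? Once 51% of the stretch of the path in which the bonds change lies behind, the electronic energy at B3LYP-D3(BJ)/def2-SVP in the gas phase has come to 16.5 kcal/mol above the complex of the two partners; C8-C5 measures 2.16 Å (bond order 0.41), O4-C6 measures 2.09 Å (0.36).

How high is the barrier at each of the two levels? The calculation gives a 16.5 kcal/mol barrier above the complex of the two partners, in electronic energy at B3LYP-D3(BJ)/def2-SVP in the gas phase. Beside it stands a 19.6 kcal/mol barrier above the complex of the two partners, in electronic energy at ωB97M-V/def2-TZVP//B3LYP-D3(BJ)/def2-SVP in the gas phase.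

What do C8-C5 and O4-C6 measure at the point closest to the close of the stretch? Once 98% of the stretch of the path in which the bonds change lies behind, the electronic energy at B3LYP-D3(BJ)/def2-SVP in the gas phase has come to 11.2 kcal/mol below the complex of the two partners; C8-C5 measures 1.62 Å (bond order 0.92), O4-C6 measures 1.58 Å (0.87). From the point at 98% of that stretch the energy has 8.2 kcal/mol yet to fall to the minimum at the product end of the path. The calculation finds a reaction energy that comes to -19.4 kcal/mol between the minima at the two ends of the path, in electronic energy at B3LYP-D3(BJ)/def2-SVP in the gas phase.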